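`COC(=O)C[C:5]#[N+:6][S-:7].C[C:3]#[C:9]C(F)(F)F>>COC(=O)C[c:5]1[n:6][s:7][c:3](C)[c:9]1C(F)(F)F`

`Fc1c(F)c(F)c([C:5]#[N+:6][S-:7])c(F)c1F.C[C:3]#[C:9]C(F)(F)F>>C[c:3]1[s:7][n:6][c:5](-c2c(F)c(F)c(F)c(F)c2F)[c:9]1C(F)(F)F`

As drawn, from left to right, either reaction is a 1,3-dipolar cycloaddition of a nitrile sulfide to an alkyne.

The single change between the two structures is the group on C5 of the nitrile sulfide. In the (methoxycarbonyl)methyl member, C5 carries a methylene carbon, which is bonded to the carbonyl carbon of a methyl ester. In the pentafluorophenyl member, C5 carries a benzene ring directly, and the five other ring carbons each hold a fluorine atom. The rest of the nitrile sulfide is the same in both: C5 is triple-bonded to N6, N6 bears a formal positive charge, and S7, bonded to N6, bears a formal negative charge. The alkyne is also the same molecule in both, with C3 and C9 joined by the triple bond; C3 holds a methyl group and C9 a trifluoromethyl group. In each member two bonds form, C5-C9 and S7-C3, and no bond breaks. The changed group stands directly on C5, an atom that gains a new bond. C5-N6 and C9-C3, drawn as triple bonds in the reactants, end as bonds of the new ring. Each product is an isothiazole, a five-membered ring running S7, N6, C5, C9, C3 and closing back on S7. In it C3 keeps the methyl group, C9 keeps the trifluoromethyl group, and C5 keeps the group of its member.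

Each structure is the one optimised in the gas phase, with the solvent model added by a single-point calculation; for either member a barrier is the height above the separated molecules; all barriers here are electronic energies from one level, B3LYP-D3(BJ)/def2-SVP; at 1.0 kcal/mol or less a gap counts as too close to call. The (methoxycarbonyl)methyl member's barrier stands at 3.2 kcal/mol and the pentafluorophenyl member's at 3.6 kcal/mol in the gas phase: the two lie 0.4 kcal/mol apart, too close to call. The (methoxycarbonyl)methyl member comes to a barrier of 8.0 kcal/mol in a conductor-like polarizable continuum model of acetonitrile, the pentafluorophenyl member to one of 6.5 kcal/mol, a gap of 1.5 kcal/mol with the pentafluorophenyl member as the lower. The barriers move by +4.8 kcal/mol for the (methoxycarbonyl)methyl member and by +2.9 kcal/mol for the pentafluorophenyl member between the gas phase and the conductor-like model of acetonitrile: the gap (the pentafluorophenyl member's barrier less the (methoxycarbonyl)methyl member's) goes from +0.4 kcal/mol to -1.5 kcal/mol and so moves by 1.9 kcal/mol. Taking the counted pairs of the class together, 312 pairs of 247 reactions, the sizes of the moves have these medians: 2.4 kcal/mol for a barrier, 0.2 kcal/mol for a gap; for eight of ten gaps the move is 0.6 kcal/mol or less; where the gap is called in the gas phase, in 99 pairs, the order holds in the conductor-like model of acetonitrile in 75, turns in none and is too close to call in 24; the count takes in this pair too. As for a further pair of this class, the estimate of the gap in the conductor-like model of acetonitrile is the gap in the gas phase, to within 0.6 kcal/mol in eight cases of ten; a single barrier is another matter: its median move, 2.4 kcal/mol, is at least twice the gap's, 0.2 kcal/mol; these numbers leave aside how near the continuum model comes to the truth. Worked on this pair: a move of 1.9 kcal/mol, beyond the allowance of 0.6 kcal/mol; and an order that cannot be called in the gas phase is called in the conductor-like model of acetonitrile: the lower barrier is the pentafluorophenyl member's.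

How often such an estimate holds was counted on some computed cases of the class; for further cases it may hold less often.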